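For the step `c1(N)nc(-c2ccc(cc2)Sc2ccccc2)nc(NC(=O)c2ccc(-[c:4]3[n:1][n:5][c:2]([n:7][n:8]3)C)cc2)n1.C1C[CH:10]=[CH:11]1>>[C@@:2]12([N:5]=[N:1][C@@:4](c3ccc(C(Nc4nc(nc(N)n4)-c4ccc(Sc5ccccc5)cc4)=O)cc3)([N:8]=[N:7]2)[C@@H:11]2CC[C@H:10]12)C`, how large is the barrier, and how long are the new carbon-carbon bonds at the saddle point?

The forecaster reasoned that the electron-poor tetrazine ring of the substrate would act as the diene through C2 and C4. It reasoned that the C11-C10 double bond of the cyclobutene would act as the dienophile. The forecaster had the structures, the changing bonds, the method and the questions, and no number.

For the barrier, the forecaster thought that the four-membered ring would raise the energy of the alkene orbitals and, mistakenly, that it would partly pre-pyramidalise C10 and C11, which in cyclobutene are planar. The forecaster argued that the tetrazine ring would have to pucker at a cost. Substitution on both C2 and C4 should slow the approach compared with the parent ring. The forecaster judged that the para-amide aryl group would withdraw some electron density and would lower the acceptor orbital. It expected a gain in rate from that. The forecaster concluded that these costs and gains would fix one estimate of the barrier.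

The two ends of the diene should differ in what they pay. The forecaster reasoned that C4 would lose the conjugation of its aryl group with the ring as it pyramidalises. It thought that the aryl group would also be a larger neighbour than methyl. The forecaster assumed that C2 would pyramidalise at less cost because it carries only the small methyl group. It concluded that C2-C10 would be the shorter forming bond at the transition state and that C4-C11 would be the longer one.

Now the calculation. The drawing shows a cycloaddition of an alkene to a tetrazine, as far as the bicycle that still holds nitrogen. In the drawn product C4-C11 and C2-C10 are new bonds, N5-N1 and N8-N7 are double bonds, and C11-C10 is a single bond. The energies and coordinates are those of OrbMol v2, which is a neural network potential. The potential imitates ωB97M-V with def2-TZVPD. Energies and geometries both carry a correction from a small network trained on similar steps at the potential's target DFT level. Barriers are counted from the complex of both partners, as gas-phase electronic energy.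

The height of the step comes out as a 15.3 kcal/mol barrier. The blind forecast of 19.0 kcal/mol for the barrier turned out 3.7 kcal/mol too high. The step as drawn carries a -23.0 kcal/mol reaction energy, from start to end of the path. Only one starting arrangement and conformer of the partners was followed.

Next, the bonds of the ring and of the alkene. Wiberg bond orders and charges were computed with GFN2-xTB. The ring of the substrate has an N1-C4 bond order of 1.24 at the transition state and a C4-N8 bond order of 1.23. Around C2 the ring shows a C2-N5 bond order of 1.23 and a C2-N7 bond order of 1.23. The nitrogen pairs carry an N5-N1 bond order of 1.54 and an N8-N7 bond order of 1.54. The alkene carbons of the cyclobutene show a C11-C10 bond order of 1.52. Between the partners the new bonds stand at a C4-C11 bond order of 0.27 and a C2-C10 bond order of 0.31.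

For comparison, the computation shows C4-C11 at 1.55 Å at the end of the path and C2-C10 measuring 1.54 Å in the path's last minimum. The new bond at the aryl-bearing carbon appears with C4-C11 of length 2.18 Å at the saddle point. The guess of 2.28 Å for C4-C11 turned out 0.10 Å too long. The new bond at the methyl-bearing carbon appears with C2-C10 measuring 2.12 Å in the transition structure. The guess of 2.20 Å for C2-C10 proved 0.08 Å too long.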